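Here is the problem as it is set. We take `C[C:3](C)([NH2:5])[C@@H:7](O)[CH:6]=O>>C[C:3](C)=[CH:7]O.O=[CH:6][NH2:5]`, in which one molecule gives two. How high is the barrier, and how long are N5-C6, C7-C6 and C3-N5 at the transition state? The saddle point and the energies are the RGD1 data set's: electronic energies at B3LYP-D3/TZVP in the gas phase, each side as the set optimised it, each molecule on its own. The set assigned the saddle point to this reaction with a trained classifier and reports no path followed from it at a DFT level. Bond orders (Wiberg, IAO basis) and IAO charges are ours, at B3LYP-D3(BJ)/def2-SVP on the set's geometries.

We begin with the drawn structures. In the reactant, N5 sits on C3, which also carries two methyl groups. C3 is bonded to C7, which bears the hydroxyl group, and C7 is bonded to the aldehyde carbon C6. In the products, N5 is bonded to C6, and C3 and C7 share a double bond. So N5-C6 forms, C7-C6 breaks, C3-N5 breaks, and C3-C7 rises to a double bond. The reacting atoms N5, C3, C7 and C6 form a ring of four atoms at the transition state.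

What kind of climb would that ring ask for? The forecaster reasoned that a ring this small gives poor overlap, and it expected the exchange of two sigma bonds for one sigma and one pi bond to be costly. It thought that the nitrogen lone pair could add to the carbonyl carbon and bring some relief. It expected the two methyl groups to ease the loosening of the bond from C3 to nitrogen. Both breaking bonds should be stretched but not severed, in the forecaster's view, and it guessed that the carbon-carbon one would be the longer.

For the height, the calculation gives a barrier of 47.4 kcal/mol above the reactant. The blind forecast of 52.0 kcal/mol for the barrier lies 4.6 kcal/mol over the calculated value. Seen from the other side, we have a 45.4 kcal/mol reverse barrier above the separate products. Between the two sides stands a reaction energy that comes to 2.0 kcal/mol.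

Now the geometry of the ring. The optimised saddle point has N5-C6 at 1.53 Å and C7-C6 at 1.73 Å and C3-N5 at 2.14 Å at the transition state. The guess that the carbon-carbon bond would be the longer of the two breaking bonds does not hold. On the carbon-carbon bond, the forecast of 2.12 Å for C7-C6 is 0.39 Å longer than the calculated value. For the bond from C3 to nitrogen: the forecast of 2.05 Å for C3-N5 is 0.09 Å shorter than the calculated value and counts as a hit. How far has each bond come? In bond order, the bond order of C7-C6 at the transition state, 0.66, is larger than that of C3-N5, 0.32. As shares of the change, C7-C6 has made 31% of its change in bond order at the transition state, and C3-N5 has made 68% of its change in bond order.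

In short: a barrier of 47.4 kcal/mol above the reactant at B3LYP-D3/TZVP; N5-C6 at 1.53 Å and C7-C6 at 1.73 Å and C3-N5 at 2.14 Å at the transition state.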